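In the step `c1ccc([N-:1][N+:6]#[CH:7])cc1.CO[C:2](C)=[CH2:4]>>CO[C@:2]1(C)[N:1](c2ccccc2)[N:6]=[CH:7][CH2:4]1`, two bonds have to be made, C7-C4 and N1-C2, and the drawing shows none that has to be broken outright. One partner, `c1ccc([N-:1][N+:6]#[CH:7])cc1`, is a chain of three atoms: C7 carries one hydrogen and is triply bonded to N6, N6 bears the formal positive charge and is singly bonded to N1, and N1 bears the formal negative charge and the phenyl ring. The other partner, `CO[C:2](C)=[CH2:4]`, has a double bond between C2 and C4: C4 is a methylene end, and C2 carries a methyl group and a methoxy group. In the product, `CO[C@:2]1(C)[N:1](c2ccccc2)[N:6]=[CH:7][CH2:4]1`, N1 is bonded to C2 and C7 is bonded to C4, so a ring of five atoms closes: C2, N1, N6, C7 and C4. C4-C2 drops to a single bond, and C7-N6 is drawn double where the reactant has it triple. The formal charges on N1 and N6 are gone. N1 keeps the phenyl ring, and C2 keeps its methyl and methoxy groups as a ring atom. The step drawn here, read from left to right, is a 1,3-dipolar cycloaddition of a nitrile imine to an alkene.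

What follows is electronic energy at B3LYP-D3(BJ)/def2-SVP in the gas phase, with each barrier counted from the complex of the two partners, wherever nothing else is named. The bond orders are of Wiberg's kind, in the IAO basis and the charges are IAO charges. The drawing alone leaves two matters open: the place of the transition state on the path, and the order in which the two new bonds change. The pairs to watch along the path are C7 with C4 and N1 with C2. 1% into the stretch of the path in which the bonds change, the electronic energy at B3LYP-D3(BJ)/def2-SVP in the gas phase stands at 7.3 kcal/mol above the complex of the two partners; C7-C4 is 2.67 Å long (bond order 0.07), N1-C2 is 2.78 Å long (0.04).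

Where does the transition state lie? The transition state comes at 19% of the stretch of the path in which the bonds change. How high does the path stand there? The calculation gives the step a barrier of 10.2 kcal/mol at B3LYP-D3(BJ)/def2-SVP in the gas phase, in electronic energy, above the complex of the two partners. Beside it stands a barrier of 13.5 kcal/mol at ωB97M-V/def2-TZVP//B3LYP-D3(BJ)/def2-SVP in the gas phase, in electronic energy, above the complex of the two partners. How far have the bonds changed by then? Judged by how far the bond changes have come at the transition state, 18% on average (under 40% early, over 60% late), the transition state is early; the per cent of the stretch says where it lies on the way, which is another measure.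

C7-C4 and N1-C2 are again the bonds to look at. 26% into the stretch of the path in which the bonds change, the electronic energy at B3LYP-D3(BJ)/def2-SVP in the gas phase stands at 9.5 kcal/mol above the complex of the two partners; C7-C4 is 2.19 Å long (bond order 0.38), N1-C2 is 2.60 Å long (0.15). The path goes on beyond the point at 26% of that stretch: the energy there is still 64.9 kcal/mol above the minimum at the product end of the path. The step carries a -55.4 kcal/mol reaction energy at B3LYP-D3(BJ)/def2-SVP in the gas phase, in electronic energy, between the minima at the two ends of the path.

Do the two new bonds change together or one after the other? Along the path C7-C4 changes before N1-C2. Where along the stretch does each bond reach the middle of its change? C7-C4 has made half of its change by 32% of the stretch of the path in which the bonds change, and N1-C2 has made half of its change by 64% of that stretch. For the path as a whole, the path has a single stage.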